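In `CC(C)/[CH:6]=[S+:7]/[O-:2].CS(=O)(=O)/[CH:9]=[CH:8]/C>>CC(C)[C@@H:6]1[S:7][O:2][C@H:9](S(C)(=O)=O)[C@H:8]1C`, as drawn, C6 of the sulfine carries an isopropyl group and one hydrogen, C9 of the alkene carries a methylsulfonyl group and one hydrogen, and C8 carries a methyl group and one hydrogen. As drawn, from left to right, this step is a 1,3-dipolar cycloaddition of a sulfine (a thiocarbonyl oxide) to an alkene. This sulfine has two forms, and this step starts from the one with the larger group on carbon across from the oxygen; its barrier and reaction energy count from that form alone. In the sulfine, C6 is doubly bonded to S7, which bears a formal positive charge, and S7 is bonded to O2, which bears a formal negative charge. The alkene has its double bond between C8 and C9. Two bonds form: C6-C8 joins the carbon end of the sulfine to the alkene, and O2-C9 joins its oxygen end to the alkene. C6-S7 drops to a single bond, and C8-C9 drops to a single bond. The product is a neutral five-membered ring of C6, S7, O2, C9 and C8, with stereocentres at C6, C8 and C9. At the saddle point the reacting atoms form a ring of five atoms, endo with the methylsulfonyl group as the reference group. A barrier is counted from the separated molecules; every structure stays as optimised in the gas phase; a solvent model changes the energy alone; all barriers rest on electronic energies from B3LYP-D3(BJ)/def2-SVP. From the gas phase to a conductor-like polarizable continuum model of acetonitrile this step's barrier goes from 4.3 kcal/mol to 8.7 kcal/mol; that makes a shift of +4.4 kcal/mol. Across the 492 steps counted in this class, this change of medium moves the barrier by +2.5 kcal/mol in the median; +1.2 kcal/mol to +3.6 kcal/mol covers eight of ten steps; this step belongs to those counted and lies above that span. As for a further step of this class, the class's rule gives that step's barrier in the conductor-like model of acetonitrile as the one in the gas phase plus 2.5 kcal/mol, the margin being 1.3 kcal/mol, the span's greatest distance from the median; no error of a continuum model is in that margin, only the spread of the shift; more than half of the median shift is margin here (1.3 kcal/mol of 2.5 kcal/mol): the direction carries to a further step, the size much less so. Taking this step as the case, 4.3 kcal/mol plus 2.5 kcal/mol is 6.8 kcal/mol, beside 8.7 kcal/mol computed in the conductor-like model of acetonitrile; the gap, 1.9 kcal/mol, lies outside the margin; the barrier in the gas phase, left as it is, lies 4.4 kcal/mol from the value computed in the conductor-like model of acetonitrile. The def2-SVP basis is too small for the bonds of oxidised sulfur. With the geometries unchanged, a better level, ωB97M-V/def2-TZVP, gives this step a gas-phase barrier of 18.9 kcal/mol.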